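`C1C[N+:8]([O-:7])=[CH:3]C1.CC[C:5](C(F)F)=[O:6]`

Ethyl and difluoromethyl groups flank the carbonyl carbon C5, and a ring methylene stands next to C3 in the step as drawn: `C1C[N+:8]([O-:7])=[CH:3]C1.CC[C:5](C(F)F)=[O:6]>>CC[C@@:5]1(C(F)F)[O:7][N:8]2CCC[C@@H:3]2[O:6]1`. The step drawn here, read from left to right, is a 1,3-dipolar cycloaddition of a nitrone to a carbonyl group.

Two molecules stand on the left. The nitrone `[O-:7][N+:8]1=[CH:3]CCC1` is a five-membered ring of one nitrogen and four carbons. N8 carries the positive formal charge, O7 carries the negative one, and N8 is double-bonded to C3, which bears one hydrogen. The ketone `CC[C:5](=[O:6])C(F)F` has O6 double-bonded to C5. One molecule stands on the right: the bicycle `CC[C@:5]1(C(F)F)[O:6][C@H:3]2CCC[N:8]2[O:7]1`. The new bond C3-O6 joins the ketone oxygen to the nitrone carbon, and the new bond O7-C5 joins the nitrone oxygen to the ketone carbon. C3-N8 drops to a single bond, and O6-C5 drops to a single bond. The atoms C5, O7, N8, C3 and O6 make up a new five-membered ring, fused at C3-N8 to the ring from the nitrone. N8 and O7 carry no formal charge on the right. C3 and C5 are stereocentres in the product as drawn, with C5 bearing two oxygens, the ethyl group and the difluoromethyl group.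

The comparison is of electronic energies in the gas phase; one set of geometries, optimised at B3LYP-D3(BJ)/def2-SVP, serves both levels; reaction energies are differences between the separate, relaxed molecules of the two sides. At B3LYP/def2-SVP this step's reaction energy is -12.4 kcal/mol; at B3LYP-D3(BJ)/def2-SVP it is -19.6 kcal/mol: the reaction energy shifts by -7.2 kcal/mol. Over 36 counted steps of this class, the shift has a median of -6.6 kcal/mol, eight of ten from -7.4 kcal/mol to -5.2 kcal/mol; this step is among those counted and lies inside that span. Given a further step of the class, the class's rule gives its reaction energy at B3LYP-D3(BJ)/def2-SVP as the one at B3LYP/def2-SVP less 6.6 kcal/mol; the margin is 1.4 kcal/mol, as far as that span reaches from the median; that margin is on the change of level alone. This step by the rule: -12.4 kcal/mol less 6.6 kcal/mol comes to -19.0 kcal/mol; the value computed at B3LYP-D3(BJ)/def2-SVP is -19.6 kcal/mol; 0.6 kcal/mol apart, inside the margin.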